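`Br[c:11]1[n:6][n:10][cH:7][n:2][n:1]1.C[C:3]#[CH:9]>>C[C:3]1=[CH:9][C@H:7]2[N:10]=[N:6][C@:11]1(Br)[N:1]=[N:2]2`

`Br[c:11]1[n:6][n:10][cH:7][n:2][n:1]1.[CH:3]#[CH:9]>>Br[C@@:11]12[N:6]=[N:10][C@@H:7]([N:2]=[N:1]1)[CH:9]=[CH:3]2`

Each of the two reactions drawn here, read from left to right, is a Diels-Alder reaction of an azine with an alkyne.

The same bromotetrazine goes into both the methyl member and the hydrogen member: a six-membered ring of four nitrogens and two carbons, with a bromine on one carbon and a hydrogen on the other. The bromine sits on C11, between N1 and N6; the hydrogen sits on C7, between N2 and N10. The alkyne brings its triple bond, C3-C9, and in both members C9 carries a hydrogen. Two bonds form, C11-C3 and C7-C9, and no bond breaks as drawn. C3-C9 drops to a double bond. In the ring, N1-N2 and N6-N10 each rises to a double bond, while C11-N1, C11-N6, N2-C7 and N10-C7 each drops to a single bond. The one change is the group on C3: a methyl in the methyl member, where the alkyne is propyne, and a hydrogen in the hydrogen member, where the alkyne is acetylene. That group stands directly on an atom that gains a bond. Each product is a bicycle with C11 and C7 as bridgeheads, joined by three two-atom bridges: N1-N2, N6-N10 and C3-C9.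

Which barrier is the lower is said only for gaps over 1.0 kcal/mol; the barriers are given in electronic energy, in the gas phase; both levels use one set of geometries, optimised at B3LYP-D3(BJ)/def2-SVP; the zero of both barriers is the separated molecules.

At B3LYP/def2-SVP the barrier is 21.5 kcal/mol for the methyl member and 20.3 kcal/mol for the hydrogen member: the hydrogen member has the lower barrier, by 1.2 kcal/mol.

At B3LYP-D3(BJ)/def2-SVP the calculation gives 13.3 kcal/mol for the methyl member and 13.5 kcal/mol for the hydrogen member, a gap of 0.2 kcal/mol: too close to call.

With the change of level the methyl member's barrier moves by -8.2 kcal/mol and the hydrogen member's by -6.8 kcal/mol: the gap (the hydrogen member's barrier less the methyl member's) goes from -1.2 kcal/mol to +0.2 kcal/mol and so moves by 1.4 kcal/mol.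

Taking the counted pairs of the class together, 50 pairs of 50 reactions, the sizes of the moves have these medians: 8.0 kcal/mol for a barrier, 0.9 kcal/mol for a gap; for eight of ten gaps the move is 1.2 kcal/mol or less; of the 28 pairs whose gap is called at B3LYP/def2-SVP, the order at B3LYP-D3(BJ)/def2-SVP is the same in 15, the reverse in none and too close to call in 13; the count takes in this pair too.

When a further pair of the class is taken up, the gap at B3LYP/def2-SVP stands for the gap at B3LYP-D3(BJ)/def2-SVP, give or take 1.2 kcal/mol in eight cases of ten; a single barrier is another matter: its median move, 8.0 kcal/mol, is at least twice the gap's, 0.9 kcal/mol; none of these numbers says how accurate either level is.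

For this pair the gap's move is 1.4 kcal/mol: beyond the 1.2 kcal/mol that covers eight cases of ten; and the order that is called at B3LYP/def2-SVP cannot be called at B3LYP-D3(BJ)/def2-SVP.

How often such an estimate holds was counted on some computed cases of the class; for further cases it may hold less often.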